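`[H]/[N:2]=[N:9]\[C:1](C)(C)[C:8](C)=O`

With C8-N9 to be made and C1-C8 to be broken, what does the step `[H]/[N:2]=[N:9]\[C:1](C)(C)[C:8](C)=O>>[H]/[N:2]=[N+:9](/[C:8](C)=O)[C-:1](C)C` do to the atoms that carry these bonds? In this step, as in every member of its class, a carbon-nitrogen bond forms and a carbon-carbon bond breaks; the members are steps that start from one molecule, all from two public data sets and recomputed here. For the class it counts which bonds change and which of them share an atom, nothing else in the molecule; no member has more than 10 non-hydrogen atoms.

The reactant is an open-chain diazene with a hydrogen on N2. N2 is double-bonded to N9, and the one carbon neighbour of N9 is C1. C1 bears no hydrogen: beside N9 it carries two methyl groups and the acetyl carbon C8. C8 bears a methyl group and a doubly bonded oxygen. The reacting atoms are C1, C8 and N9, which stand in a row in the chain, and N2, which is attached to N9. In this step the acetyl group changes its point of attachment from C1 to the neighbouring atom N9: C8-N9 forms and C1-C8 breaks in the same step. At the saddle point C1, C8 and N9 form a three-membered ring, and N2 lies outside it. New in the product is the bond from N9 to the acetyl carbon. N9 now bears a formal positive charge, and C1, left with its two methyl groups and N9, bears a formal negative charge.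

In this class one molecule passes through the saddle point; level, geometries and harmonic frequencies: B3LYP-D3(BJ)/def2-SVP, gas phase; both barriers count from the minimum at the reactant end of the path. Zero-point energy is what a molecule's vibrations keep at absolute zero; a barrier takes in its change from starting point to saddle point. For this step the calculation gives 42.7 kcal/mol in electronic energy and 41.4 kcal/mol with zero-point energy: its correction is -1.3 kcal/mol. 250 of this class's steps give a median correction of -2.1 kcal/mol; their middle four fifths span -3.1 kcal/mol to -1.7 kcal/mol; the step told here lies over that range. A margin of 1.0 kcal/mol around the electronic barrier less 2.1 kcal/mol took in at least four in five of these steps: keep it for a further step. Here: 40.6 kcal/mol with the median correction, 41.4 kcal/mol by the calculation: 0.8 kcal/mol apart, inside the margin; the margin is the longer of that range's two sides from the median, so a step beyond the end nearer the median can still lie inside it.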